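In `C[C:8]#[N+:7][N-:6]/[C:5](C)=[N:4]/c1ccccc1>>C[c:8]1[n:7][n:6][c:5](C)[n:4]1-c1ccccc1`, the one bond that has to be made is C8-N4, and no bond has to be broken. Read from left to right, the reactant has C8 carrying a methyl group and joined to N7 by a triple bond. N7 bears a formal positive charge, and its neighbour N6 bears a formal negative charge. N6 is singly bonded to C5, which carries the second methyl group and is joined to N4 by a double bond. N4 in turn carries the phenyl group. The open chain runs C8, N7, N6, C5, N4, so its two ends are the atoms of the new bond. The product as drawn holds a five-membered ring of two carbon and three nitrogen atoms, with the phenyl group on one of the ring nitrogens and both formal charges gone.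

As drawn, from left to right, this step is a ring closure of an N-imidoyl nitrile imine to a 4H-1,2,4-triazole.

In a Kekulé drawing of that ring, N6-C5 rises to a double bond, C5-N4 drops to a single bond and C8-N7 drops to a double bond. What the drawings leave open is the energy along the way, and for that the calculation is needed. What follows is electronic energy at B3LYP-D3(BJ)/def2-SVP in the gas phase wherever nothing else is named, with each barrier counted from the minimum at the reactant end of the path. Charges are IAO charges and bond orders are Wiberg bond orders in the IAO basis. The path runs in one stage.

Where on the path does the transition state lie? The transition state lies at 13% of the stretch of the path in which the bonds change, and judged by how far the bond changes have come, the transition state is early. The atoms to look at there are C8 and N4, the two ends of the chain. 13% into the stretch of the path in which the bonds change, the electronic energy at B3LYP-D3(BJ)/def2-SVP in the gas phase stands at 5.0 kcal/mol above the minimum at the reactant end of the path; C8-N4 is 2.48 Å long (bond order 0.17).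

How high is the barrier that this closure has to pass? The calculation gives the step a barrier in electronic energy above the minimum at the reactant end of the path at B3LYP-D3(BJ)/def2-SVP in the gas phase that comes to 5.0 kcal/mol, with a barrier in electronic energy above the minimum at the reactant end of the path at ωB97M-V/def2-TZVP//B3LYP-D3(BJ)/def2-SVP in the gas phase that comes to 3.9 kcal/mol beside it.

At which place in the stretch does C8-N4 reach the midpoint of its change? C8-N4 reaches half of its change at 55% of the stretch of the path in which the bonds change. The bond to look at next is again C8-N4, the one new bond of the ring. 48% into the stretch of the path in which the bonds change, the electronic energy at B3LYP-D3(BJ)/def2-SVP in the gas phase stands at 0.8 kcal/mol below the minimum at the reactant end of the path; C8-N4 is 2.07 Å long (bond order 0.52). The point at 48% of that stretch is not the path's end: its energy stands 51.2 kcal/mol above the minimum at the product end of the path. The step has a reaction energy in electronic energy between the minima at the two ends of the path at B3LYP-D3(BJ)/def2-SVP in the gas phase that comes to -52.0 kcal/mol. B3LYP-D3(BJ)/def2-SVP puts this step's reaction energy too high: on the same geometries ωB97M-V/def2-TZVP gives -59.3 kcal/mol.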